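Where on its path does the saddle point of this step lie, and where does that stand among steps of its kind: `CS[C:6](=[S:9])[O:8][CH2:4][CH2:7]C(C)(C)C>>CS[C:6]([SH:9])=[O:8].CC(C)(C)[CH:7]=[CH2:4]`?

Let us begin with the bonds that have to be made and broken. H7-S9 forms. H7-C7 breaks. C4-O8 breaks. Those three are the bonds that appear or vanish outright, and they are the ones to keep your eye on. Three other bonds stay in place and change their order: C7-C4 rises to a double bond, O8-C6 rises to a double bond, and C6-S9 drops to a single bond.

Now look at the molecules that carry these bonds. The reactant, `CS[C:6](=[S:9])[O:8][CH2:4][CH2:7]C(C)(C)C`, is a xanthate ester. Its carbon C6 is bonded to three neighbours: the thione sulfur S9, the sulfur of a methylthio group, and the oxygen O8. O8 links C6 to a carbon chain. C4 is the methylene group bonded to O8, and C7 is the next carbon along that chain, holding H7 and one other hydrogen. Two products leave. The first, `CS[C:6](=[O:8])[SH:9]`, keeps the methylthio group on C6 and now has O8 as a carbonyl oxygen and S9 as a thiol sulfur holding the former H7. The second, `[CH2:4]=[CH:7]C(C)(C)C`, is the alkene made from C4 and C7.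

As drawn, from left to right, this step is a Chugaev elimination.

Take the step slowly, atom by atom. S9, drawn with a double bond to C6 in the reactant, is the atom that takes H7 from C7. The reacting atoms are H7, S9, C6, O8, C4 and C7, and at the saddle point they form a ring of six atoms. Walk around that ring and each atom is joined to the next by one of the six bonds we named at the start. Then ask what stands on those atoms. C6 bears the methylthio group. C7 bears a tert-butyl group, whose quaternary carbon holds three methyl groups. C4 bears two hydrogens, and these stay on it, so the alkene ends in a methylene group at C4. The methylthio group and the tert-butyl group are drawn unchanged from reactant to products.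

A bond's progress is the share made of its change in Wiberg bond order from end to end of the path; the energies, electronic, in the gas phase, at B3LYP-D3(BJ)/def2-SVP, count from the minimum at the reactant end of the path. 39.9 kcal/mol is the barrier, +11.4 kcal/mol the reaction energy. The saddle point has H7-S9 at 1.80 Å (bond order 0.33), H7-C7 at 1.25 Å (bond order 0.56) and C4-O8 at 2.10 Å (bond order 0.29). 48%: so far, on the mean, the three forming and breaking bonds have come at the saddle point; over 42 steps of the class, computed alike, the median is 45%, and the middle eight tenths run from 40% to 50%: this step lies inside that span. Of these steps the half with a reaction energy of +2.6 kcal/mol or under has its saddle points at a median of 41%, the other half at 48%: in this class the bonds have come less far at the saddle points of the steps with the lower reaction energies; this step is of the half with the higher reaction energies. Beside two other classes computed alike, from the most downhill on, each with its median reaction energy and the median of how far the bonds have come at its saddle points: a 1,3-dipolar cycloaddition of a nitrile imine to an alkyne, 149 steps: -107.9 kcal/mol, 15%; a [2+2] cycloaddition of two ketenes to a cyclobutane-1,3-dione, 68 steps: -27.8 kcal/mol, 39%; this step's class, 42 steps: +2.6 kcal/mol, 45%.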